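`[Rh+2:2]<-1<-2<-3<-4(<-[cH]5[cH]1[cH]4[cH-]3[cH]52)(<-[n:6]1c(nnc2nc(C)c(c(n12)=O)C)-c1ccc(C)c[cH:1]1)[O:3]C(=[O:5])C`

The five-membered carbon ring, N6 and O3 all stay on Rh2 across this step: `[Rh+2:2]<-1<-2<-3<-4(<-[cH]5[cH]1[cH]4[cH-]3[cH]52)(<-[n:6]1c(nnc2nc(C)c(c(n12)=O)C)-c1ccc(C)c[cH:1]1)[O:3]C(=[O:5])C>>[Rh+2:2]<-1<-2<-3<-45(<-[cH-]6[cH]1[cH]4[cH]3[cH]26)(<-[n:6]1n2c(nc(c(C)c2=O)C)nnc1-c1[c:1]5cc(C)cc1)<-[O:3]=C([OH:5])C`. The change drawn is a metalation of an aromatic carbon by rhodium, with the proton passed to a bound carboxylate. An arrow marks a ligand atom that lends electrons to the metal, and neighbouring carbons with arrows are held side-on as one unit. Structures and energies come from OrbMol v2, a neural network potential.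

At the start Rh2 bears cyclopentadienyl and acetate. N6 belongs to a pair of fused six-membered rings, in which it is bonded to a second ring nitrogen; that pair carries a ring carbonyl and methyl groups. The carbon beside N6 bears a benzene ring with a methyl group opposite the point of attachment, and C1, the ortho carbon of that benzene ring, carries H1. The acetate sits on the metal through O3, while O5 is its carbonyl oxygen. The whole is a singly charged cation, computed without a counterion.

As drawn, Rh2-C1 and H1-O5 form, and C1-H1 breaks. The new bond closes a five-membered ring of Rh2, N6, the carbon beside N6, the attached benzene carbon and C1. In the end drawing, O5 bears the former H1 and O3 holds the metal through its carbonyl link, which makes the group an acetic acid on rhodium. The start is the form with one carboxylate arm free, and the cost of getting there from the chelate is not counted.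

The drawing fixes the connections and leaves the geometry open. Where does C1 stand before the step begins? At the start C1 touches Rh2, although the drawing gives no bond. Rh2-C1 is 2.22 Å at the top of the barrier, against 2.55 Å in the starting form and 2.02 Å in the final form. How far has the hydrogen travelled at the saddle between the two forms? C1-H1 runs from 1.08 Å in the starting form to 1.27 Å at the top of the barrier. H1-O5 goes from 1.42 Å at the top of the barrier to 0.98 Å in the final form. Along what line does it pass? The angle C1-H1-O5 is 163° at the top of the barrier. What happens to the oxygen link on the metal meanwhile? Rh2-O3 is 2.03 Å in the starting form, 2.07 Å at the top of the barrier and 2.13 Å in the final form. Which angles does the metal hold around C1? The angle O3-Rh2-C1 measures 102° at the top of the barrier. At the top of the barrier the angle N6-Rh2-C1 is 77°, in the final form 79°.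

OrbMol v2 imitates ωB97M-V/def2-TZVPD, and a small network trained at that level on similar steps corrected the electronic energies. The electronic energies include no zero-point energy, and a hydrogen moves in this step. Barriers start from the starting minimum, in gas-phase electronic energy. The path crosses a 6.2 kcal/mol barrier. The path was followed from a single starting conformer. Counted from the start, the final form is 16.6 kcal/mol lower. The final form then faces a return barrier of 22.8 kcal/mol.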